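`C[C@@H:7]1[CH2:1][C:2](CC#N)=[N:4]1>>C/[CH:7]=[N:4]/[C:2](CC#N)=[CH2:1]`

`CN(C)C(=O)[C:2]1=[N:4][C@@H:7](C)[CH2:1]1>>CN(C)C(=O)[C:2](=[CH2:1])/[N:4]=[CH:7]/C`

One class holds both reactions shown: taken from left to right as drawn, either one is a four-electron ring opening of a 1-azetine.

Same in both the cyanomethyl member and the dimethylcarbamoyl member: the left-hand side is a four-membered ring of C1, C2, N4 and C7, with a double bond between C2 and N4, a methylene at C1 and a methyl group on C7. The right-hand side is an open chain, its atoms running C1, C2, N4, C7, with C1 as a methylene end and the methyl group on C7 at the other end. Bond changes, identical for both members: C1-C7 breaks, which opens the ring. C1-C2 rises to a double bond, and N4-C7 rises to a double bond. C2-N4 drops to a single bond.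

Now the one group that is changed. The cyanomethyl member has a cyanomethyl group on C2, the dimethylcarbamoyl member a dimethylcarbamoyl group on C2. C2 is an atom whose bonds change: C1-C2 and C2-N4 both end on it. That puts the group right on such an atom, on both sides. In the cyanomethyl member a methylene carbon is bonded to C2, and the cyano group stands on that carbon. In the dimethylcarbamoyl member the carbonyl carbon is bonded to C2, and the dimethylamino nitrogen stands on that carbon.

Which member has the lower, that is the more negative, reaction energy is said only for differences above 1.0 kcal/mol; what is compared throughout is the electronic reaction energy at B3LYP-D3(BJ)/def2-SVP; right-hand side less left-hand side, taken between the reactant and the product, each at its lowest located minimum: that is either member's reaction energy; the same structures, those optimised in the gas phase, are used in both media.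

The cyanomethyl member has a reaction energy of -7.5 kcal/mol in the gas phase, the dimethylcarbamoyl member one of -4.8 kcal/mol: a difference of 2.7 kcal/mol, and the cyanomethyl member lies lower.

For the reaction energy in a conductor-like polarizable continuum model of toluene the calculation returns -7.0 kcal/mol for the cyanomethyl member and -5.1 kcal/mol for the dimethylcarbamoyl member; the cyanomethyl member's reaction energy is the lower of the two, by 1.9 kcal/mol.

The difference, the dimethylcarbamoyl member's reaction energy less the cyanomethyl member's, is itself a reaction energy: that of a formal exchange, the dimethylcarbamoyl member's reaction run forwards and the cyanomethyl member's run backwards.

The shifts from the gas phase to the conductor-like model of toluene are +0.5 kcal/mol (the cyanomethyl member) and -0.3 kcal/mol (the dimethylcarbamoyl member): the difference goes from +2.7 kcal/mol to +1.9 kcal/mol, a change of 0.8 kcal/mol.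

In this class, where 313 pairs of 264 reactions are counted, 0.2 kcal/mol is the median size of a difference's change, 0.5 kcal/mol that of a reaction energy's shift; in eight pairs out of ten the change is 0.5 kcal/mol or less; a lower member is named in the gas phase in 232 pairs; in the conductor-like model of toluene that member stays lower in 225, gives way in none, and the call is too close in 7; that count includes this pair.

If the pair is a new one of this class, the difference in the gas phase serves as the estimate in the conductor-like model of toluene, to within 0.5 kcal/mol eight times out of ten; of the 232 ranked pairs the ranking survives in 225; single reaction energies are shifted at least twice as much, 0.5 kcal/mol against 0.2 kcal/mol in the median; whether the continuum model is right in itself, these counts do not say.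

In this pair the difference changes by 0.8 kcal/mol, outside the rule's 0.5 kcal/mol; the cyanomethyl member stays the lower member, in the gas phase and in the conductor-like model of toluene.

How often such an estimate holds was counted on some computed cases of the class; for further cases it may hold less often.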